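`CCO[C:1](/[CH:5]=[N:4]/C)=[CH:9]/[O:6][SiH:3](C)C`

Look at C1 with me, the one position that varies today. Nine groups are tried on it: ethoxy, chloro, methoxycarbonyl, methoxycarbonyloxy, methyl, propanoyl, fluoro, trifluoromethyl and cyanomethyl. Everything else in the molecule stays the same from one member to the next. Here is the ethoxy member as drawn, with its reacting atoms labelled: `CCO[C:1](/[CH:5]=[N:4]/C)=[CH:9]/[O:6][SiH:3](C)C>>CCO/[C:1](=[CH:5]/[N:4](C)[SiH:3](C)C)[CH:9]=[O:6]`.

What happens in it? Follow the silicon. On the left of the arrow Si3 sits on O6, carrying one hydrogen and two methyl groups. On the right it sits on N4. So in every member N4-Si3 forms and O6-Si3 breaks: one bond made, one bond lost. And the atoms in between? A chain runs from O6 through C9, C1 and C5 to N4. In the ethoxy member, C9-O6 rises to a double bond and C1-C9 drops to a single bond, while C5-C1 rises to a double bond and N4-C5 drops to a single bond. You can read all of that off the two sides of the arrow.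

Where does the varied group sit relative to all this? C1 stands at the middle of the chain, two bonds from O6 and two bonds from N4. The group is thus bonded to neither of the atoms that trade the silicon, and it has no bond to Si3 either.

Now sort the nine by the atom that they place on C1. Oxygen comes in the ethoxy member and the methoxycarbonyloxy member, and in the second of these that oxygen also carries a carbonyl group. A halogen comes in the chloro member and the fluoro member. A carbonyl carbon comes in the methoxycarbonyl member and the propanoyl member. A carbon with single bonds alone comes in the methyl member, the trifluoromethyl member and the cyanomethyl member; the trifluoromethyl carbon bears three fluorine atoms, and the cyanomethyl carbon bears a cyano group.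

That leaves three questions open. What does the transition state look like? How do the two sides of the arrow compare in energy? And how high is the barrier in each member?

Take the transition state. One convention comes in here: the bond orders are of Wiberg's kind, in the IAO basis, at B3LYP-D3(BJ)/def2-SVP. Where on the path does the saddle point stand? The transition state is central in all nine members. How far has each bond come? Take the ethoxy member: N4-Si3 has made 60% of its change in bond order at the transition state of the ethoxy member, and O6-Si3 has made 33% of its change in bond order. The optimised structure of that member has an O6-Si3 distance of 1.86 Å. For the propanoyl member, with its carbonyl carbon on C1, N4-Si3 has made 57% of its change in bond order at the transition state of the propanoyl member, and O6-Si3 has made 34% of its change in bond order. Turn to a member with a halogen on C1: at the transition state of the chloro member, O6-Si3 is less advanced than N4-Si3.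

Now the energies, and a word on what they are. Unless something else is named, an energy here is an electronic energy at ωB97M-V/def2-TZVP on geometries from B3LYP-D3(BJ)/def2-SVP in the gas phase, and a barrier is counted from the reactant at its lowest located minimum. Start with the two sides of the arrow. Setting product against reactant for each group on C1, in rising order of the reaction energy in electronic energy between the separate, relaxed molecules of the two sides at ωB97M-V/def2-TZVP//B3LYP-D3(BJ)/def2-SVP in the gas phase: the propanoyl member, -2.0 kcal/mol, and the methoxycarbonyl member, -1.9 kcal/mol, about the same; the trifluoromethyl member, -0.1 kcal/mol, and the chloro member, 0.8 kcal/mol, about the same; the fluoro member, 2.2 kcal/mol, and the methoxycarbonyloxy member, 2.4 kcal/mol, and the ethoxy member, 2.7 kcal/mol, about the same; the methyl member, 4.4 kcal/mol, and the cyanomethyl member, 5.0 kcal/mol, about the same.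

You now have nine values in front of you, and you can ask what the barrier does beside them. Is there a line to draw? Across the series the barrier in electronic energy above the reactant at its lowest located minimum at ωB97M-V/def2-TZVP//B3LYP-D3(BJ)/def2-SVP in the gas phase goes up as the reaction energy in electronic energy between the separate, relaxed molecules of the two sides at ωB97M-V/def2-TZVP//B3LYP-D3(BJ)/def2-SVP in the gas phase goes up. As for the line itself, a line through the 9 members gives the barrier in electronic energy above the reactant at its lowest located minimum at ωB97M-V/def2-TZVP//B3LYP-D3(BJ)/def2-SVP in the gas phase a slope of 1.0 kcal/mol per kcal/mol against the reaction energy in electronic energy between the separate, relaxed molecules of the two sides at ωB97M-V/def2-TZVP//B3LYP-D3(BJ)/def2-SVP in the gas phase, with r squared 0.93 and a scatter of 0.7 kcal/mol.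

How do you test a line like that? You take one member away, draw the line through the others, and ask it to place the member you removed. The member taken away here is the cyanomethyl one, `C/N=C/C(=C\O[SiH](C)C)CC#N`. A line against the reaction energy in electronic energy between the separate, relaxed molecules of the two sides at ωB97M-V/def2-TZVP//B3LYP-D3(BJ)/def2-SVP in the gas phase that was fitted without the cyanomethyl member puts the barrier in electronic energy above the reactant at its lowest located minimum at ωB97M-V/def2-TZVP//B3LYP-D3(BJ)/def2-SVP in the gas phase of that member at 9.3 kcal/mol, which came out 0.3 kcal/mol too low.

So what are the barriers themselves? Begin with the two members that carry a carbonyl carbon on C1: the lowest barriers in electronic energy above the reactant at its lowest located minimum at ωB97M-V/def2-TZVP//B3LYP-D3(BJ)/def2-SVP in the gas phase in the series are about the same: 2.0 kcal/mol for the propanoyl member and 2.4 kcal/mol for the methoxycarbonyl member. Next, the highest barrier in electronic energy above the reactant at its lowest located minimum at ωB97M-V/def2-TZVP//B3LYP-D3(BJ)/def2-SVP in the gas phase in the series is 9.6 kcal/mol, for the cyanomethyl member. Now pair the ethoxy member with the chloro member, one with oxygen on C1 and the other with a halogen: the barrier in electronic energy above the reactant at its lowest located minimum at ωB97M-V/def2-TZVP//B3LYP-D3(BJ)/def2-SVP in the gas phase for the ethoxy member, 6.9 kcal/mol, is higher than that for the chloro member, 5.1 kcal/mol. Then put the methoxycarbonyloxy member beside the methyl member: the barrier in electronic energy above the reactant at its lowest located minimum at ωB97M-V/def2-TZVP//B3LYP-D3(BJ)/def2-SVP in the gas phase for the methoxycarbonyloxy member, 8.1 kcal/mol, and that for the methyl member, 7.5 kcal/mol, are about the same. Last, set the fluoro member beside the group whose carbon bears three fluorine atoms: the barrier in electronic energy above the reactant at its lowest located minimum at ωB97M-V/def2-TZVP//B3LYP-D3(BJ)/def2-SVP in the gas phase for the trifluoromethyl member, 3.8 kcal/mol, is lower than that for the fluoro member, 7.0 kcal/mol. Across all nine, the calculation finds a range of 7.6 kcal/mol between the lowest and the highest value of the barrier in electronic energy above the reactant at its lowest located minimum at ωB97M-V/def2-TZVP//B3LYP-D3(BJ)/def2-SVP in the gas phase in the series.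

Does the reaction energy go along with the barrier here?

Among the nine members, in every pair that differs in both, the lower barrier in electronic energy above the reactant at its lowest located minimum at ωB97M-V/def2-TZVP//B3LYP-D3(BJ)/def2-SVP in the gas phase goes with the lower reaction energy between the separate, relaxed molecules of the two sides; in four further pairs the barrier differs though the reaction energy does not.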